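To find the bonds that have to be made and broken in this step, you start from the drawing: `C=C/[N:7]=[NH+:2]\[CH2-:8].[O+]#[C:1][O-:5]>>C=C[N:7]1[O:5][C:1](=O)[CH2:8][NH:2]1`. Which bonds are new? Two bonds form, C8-C1 and N7-O5. And which bond breaks? Trace the atoms across the arrow and you see that each pair joined on the left is still joined on the right, so nothing breaks outright. The methylene end C8 bonds to C1, N7 bonds to O5, and a five-membered ring closes, made of N7, O5, C1, C8 and N2.

Where do you get an energy for all this? From a calculation. The saddle point and the minima on both sides were optimised at B3LYP-D3(BJ)/def2-SVP in the gas phase, and that is the geometry's own level. Two questions stay open. How high is the barrier at that level? And what do other levels give as single points on those geometries?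

Unless something else is named, an energy here is an electronic energy at B3LYP-D3(BJ)/def2-SVP in the gas phase, and a barrier is counted from the separated molecules. For the step you have just read off the drawing, the calculation arrives at a 25.2 kcal/mol barrier in electronic energy above the separated molecules at B3LYP-D3(BJ)/def2-SVP in the gas phase.

Now keep the geometries and change the level. What does a single point on them give? You get a 30.0 kcal/mol barrier in electronic energy above the separated molecules at M06-2X/def2-TZVP//B3LYP-D3(BJ)/def2-SVP in the gas phase. In electronic energy in the gas phase, the change from B3LYP-D3(BJ)/def2-SVP to M06-2X/def2-TZVP//B3LYP-D3(BJ)/def2-SVP raises the barrier, counted from the separated molecules, by 4.7 kcal/mol.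

One more calculation on the same geometries remains. What does it make of the saddle point? It returns a 25.9 kcal/mol barrier in electronic energy above the separated molecules at ωB97M-V/def2-TZVP//B3LYP-D3(BJ)/def2-SVP in the gas phase. In electronic energy in the gas phase, the change from B3LYP-D3(BJ)/def2-SVP to ωB97M-V/def2-TZVP//B3LYP-D3(BJ)/def2-SVP moves the barrier, counted from the separated molecules, by 0.6 kcal/mol, which counts as about the same.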